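I begin with the drawing. `Clc1ccccc1CN[C:2](=[S:1])[N:4]1[CH2:7][CH2:3][CH:6]([c:8]2c[nH]cn2)[CH2:5][CH2:9]1` I want to know how this molecule moves and what the motion costs. Both geometries and energies were taken from a neural network potential, OrbMol v2. I walk from the far end. There I find a benzene ring with chlorine on the carbon beside its attachment point. A methylene group leaves that attachment point and leads to a nitrogen bearing hydrogen. That nitrogen joins C2. C2 holds S1 by a double bond and also holds N4, which makes the whole unit a thiourea. N4 is the ring nitrogen. I follow the ring from there: N4-C9, C9-C5, C5-C6, C6-C3, C3-C7, and C7-N4 closes it. C9, C5, C3 and C7 carry only hydrogens. C6 is the ring's sole carbon with a substituent. It is bonded to C8, a carbon of an imidazole ring. That imidazole has a nitrogen bearing hydrogen and a bare nitrogen. The moving part is the ring itself, with the thiourea on N4 and the imidazole on C6. No bond forms or breaks: this is a piperidine ring leaving its chair. The drawing leaves several things open. Which chair is the start? Is that chair the ring's lower one? What shape does the ring reach? Does the ring pucker deepen along the way? Does the thiourea stay flat about C2-N4 at the top? How tall is the barrier, and which end lies lower? I take the shapes first. The chair is the one in which C8 on C6 is axial. A chair with an axial group need not be the lower of the ring's two chairs. From the chair the ring moves to a twist-boat. The total pucker of the ring goes from 0.55 Å in the chair to 0.59 Å at the top and to 0.77 Å in the twist-boat. At the top the departure from flat about C2-N4 comes to about 0°. Now I turn to the energies. The potential stands in for ωB97M-V with def2-TZVPD. I set my reference before I read anything off. Gas-phase electronic energy is meant, measured from the starting form. The ring passes over a barrier of 2.9 kcal/mol. The barrier belongs to a single starting conformer. The end lies 1.7 kcal/mol below the start. The twist-boat then faces a barrier of 4.6 kcal/mol for the way back. The step ends before the inverted chair, which was not computed.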